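What can be read off the drawings alone? In `N/[C:8]([C:6](=[O:9])[NH2:1])=[CH:5]/O` an amide nitrogen N1 is bonded to the carbonyl carbon C6, C6 is bonded to C8, and C8 is doubly bonded to C5, which carries a hydroxy group. In the step `N/[C:8]([C:6](=[O:9])[NH2:1])=[CH:5]/O>>N[C:8](=[C:6]=[O:9])[C@@H:5](O)[NH2:1]` the bond C6-N1 breaks and the bond N1-C5 forms. The reacting atoms N1, C6, C8 and C5 make a ring of four atoms at the transition state. The second reaction, `O/[CH:5]=[CH:8]\[C:6](=[O:9])[NH2:1]>>O[CH:5]([CH:8]=[C:6]=[O:9])[NH2:1]`, has the same skeleton. What differs is the group on C8: an amino group in one, a hydrogen in the other. C8 itself takes on no new partner and gives none up; it is bonded to both C5 and C6.

What would that one group do to the climb? The forecaster reasoned that the amino group on C8 would feed its lone pair through the double bond toward the carbonyl and thereby stabilize the reactant, but it mistook the direction: that lone pair feeds toward C5, not the carbonyl. It reasoned that a donor on the middle carbon of the bridged skeleton would be poorly placed to help, since the developing charge should gather at the two ends. The reactant was thought to profit from the group more than the saddle point would. The forecaster also pictured the amino group as getting in the way of the compact four-membered arrangement.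

Before any height is quoted, what kind of energy is meant? A convention: unless something else is named, an energy here is an electronic energy at ωB97M-V/def2-TZVP on geometries from B3LYP-D3(BJ)/def2-SVP in the gas phase, and a barrier is counted from the minimum at the reactant end of the path. The calculation finds that the barrier in electronic energy above the minimum at the reactant end of the path at ωB97M-V/def2-TZVP//B3LYP-D3(BJ)/def2-SVP in the gas phase of the amino member and that of the hydrogen member lie 0.0 kcal/mol apart, which counts as about the same. On the two barriers: the blind forecast that the hydrogen member would have the lower barrier does not hold: the barrier in electronic energy above the minimum at the reactant end of the path at ωB97M-V/def2-TZVP//B3LYP-D3(BJ)/def2-SVP in the gas phase for the hydrogen member, 59.6 kcal/mol, and that for the amino member, 59.6 kcal/mol, are about the same.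

How do the two saddle points look, bond by bond? For the forming bond the calculation finds that N1-C5 at the transition state of the hydrogen member, 2.04 Å, is longer than that bond at the transition state of the amino member, 2.00 Å. Within the amino member, N1-C5 at the transition state of the amino member, 2.00 Å, is longer than C6-N1, 1.53 Å. Within the hydrogen member, N1-C5 at the transition state of the hydrogen member, 2.04 Å, is longer than C6-N1, 1.54 Å. How far have the bonds come? For that, bond orders are Wiberg bond orders in the IAO basis, at B3LYP-D3(BJ)/def2-SVP. The calculation finds that the two members are about the same in the C6-N1 distance, the share of its change in bond order that N1-C5 has made and the share of its change in bond order that C6-N1 has made, all at the transition state. As to the place on the path, the transition state is early in both members.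

Where does each step end? The calculation finds that the reaction energy in electronic energy between the minima at the two ends of the path at ωB97M-V/def2-TZVP//B3LYP-D3(BJ)/def2-SVP in the gas phase for the hydrogen member, 21.0 kcal/mol, is lower than that for the amino member, 27.9 kcal/mol.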